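Given `CC[C:5](C)=[N+:2]=[N-:6].NC(=O)[CH:1]=[CH2:7]>>CC[C@:5]1(C)[N:2]=[N:6][CH2:7][C@@H:1]1C(N)=O`, which bonds change in this step, and how high is its barrier?

The bonds change in a ring of five atoms at the saddle point: C5, N2, N6, C7 and C1. Let us walk round it slowly, starting from the structures. C5 is the carbon of the diazo group, and it carries a methyl group and an ethyl group. It is double-bonded to N2, the inner nitrogen, which has a formal positive charge. N2 is double-bonded to N6, the outer nitrogen, which has a formal negative charge. In the other molecule, C1 and C7 are the two carbons of the carbon-carbon double bond. C1 bears the amide group and one hydrogen, and C7 is the methylene end. None of the atoms of the amide group is labelled, so that group stays as it is.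

Now read across to the product. C5 is joined to C1 and N6 is joined to C7, so two bonds form and a ring closes. The reaction as drawn goes straight from the two molecules to this ring, with no intermediate written between them. C5-N2 drops to a single bond. C1-C7 drops to a single bond as well. The formal charges on N2 and N6 are gone, and the product is neutral at every atom as drawn. C5 now has four single bonds, to the methyl group, the ethyl group, N2 and C1. The product is drawn with a defined configuration at C5 and at C1. In the transition state on this path, the amide's carbonyl group is s-trans to the reacting C1-C7 double bond.

That brings us to your second question: how high is it?

No structure was relaxed in a solvent: each number there rests on single points at the gas-phase geometries and is set against the gas phase; energies are electronic, at B3LYP-D3(BJ)/def2-SVP, the barrier counted from the complex of the two partners; 0.5 kcal/mol or less counts as about the same. For this addition the calculation finds a barrier of 11.7 kcal/mol in the gas phase. With the conductor-like model, acetonitrile lowers the barrier by 0.2 kcal/mol; toluene lowers it by 0.1 kcal/mol: both count as about the same as in the gas phase. With SMD, acetonitrile lowers the barrier by 0.1 kcal/mol; toluene leaves it unchanged to the tenth of a kcal/mol: both count as about the same as in the gas phase. The conductor-like model and SMD lie within 0.5 kcal/mol of each other in the barrier, for each solvent. By charge is meant the IAO charge. The labelled atoms are C5, the carbon bearing the methyl and ethyl groups, N2 and N6, the two nitrogens of the diazo group, and C1 and C7, the carbons of the carbon-carbon double bond; at them C5-C1 and N6-C7 form, C5-N2 and C1-C7 drop to single bonds, and N2-N6 is drawn double on both sides. At the transition state the labelled atoms bear about as much charge, signs aside, as at the reactant end of the path. In every 100 steps computed alike whose labelled atoms bear about as much charge, signs aside, at the transition state, acetonitrile in the conductor-like model lowers the barrier in 55, raises it in 12 and leaves it about the same in 33: this step belongs to the 33 with about the same barrier; in SMD acetonitrile leaves this step's barrier about the same.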